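Which number is the barrier of this step, when one saddle point can be quoted with so many?

Start with the drawing: `COC(=O)C[N+:4](=[CH2:1])[O-:3].Fc1cccc([C:6]#[CH:5])c1>>COC(=O)C[N:4]1[CH2:1][C:6](c2cccc(F)c2)=[CH:5][O:3]1`. On the left, N4 carries the positive charge and O3 the negative charge, and C1 is a methylene end joined to N4. N4 also bears a methylene group that leads to a methyl ester. On the alkyne, C5 bears a hydrogen and C6 bears an aryl ring with fluorine in the meta position. Two bonds form, C1-C6 and O3-C5. C1-N4 drops to a single bond, and the triple bond C6-C5 becomes a double bond. The product holds a five-membered ring.

As drawn, from left to right, this step is a 1,3-dipolar cycloaddition of a nitrone to an alkyne.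

The forecaster reasoned that the linear triple bond must bend on the way to the ring, so a nitrone should add to it with more effort than to a double bond. The forecaster reasoned that two new sigma bonds replace two pi bonds, and that the weak nitrogen-oxygen bond would give some of that gain back.

To speak of energies we need a convention: unless something else is named, an energy here is an electronic energy at ωB97M-V/def2-TZVP on geometries from B3LYP-D3(BJ)/def2-SVP in the gas phase and a barrier is counted from the separated molecules. Counted that way, the calculation finds a 10.6 kcal/mol barrier at ωB97M-V/def2-TZVP//B3LYP-D3(BJ)/def2-SVP in the gas phase, in electronic energy, above the separated molecules. The blind forecast of 16.0 kcal/mol for the barrier in electronic energy above the separated molecules at ωB97M-V/def2-TZVP//B3LYP-D3(BJ)/def2-SVP in the gas phase turned out 5.4 kcal/mol too high.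

Bare electronic energy is the bottom rung of a ladder. The next rung carries an 11.9 kcal/mol barrier at ωB97M-V/def2-TZVP//B3LYP-D3(BJ)/def2-SVP in the gas phase, in electronic energy with zero-point energy, above the separated molecules. Then comes an 11.4 kcal/mol barrier at ωB97M-V/def2-TZVP//B3LYP-D3(BJ)/def2-SVP in the gas phase, in enthalpy, above the separated molecules. The rung after that carries a 25.1 kcal/mol barrier at ωB97M-V/def2-TZVP//B3LYP-D3(BJ)/def2-SVP in the gas phase, in free energy (harmonic, 1 atm), above the separated molecules.

The treatment of low modes after Grimme gives each vibration an entropy between that of a harmonic oscillator and that of a free rotor, closer to the rotor the softer the vibration, while zero-point energy and enthalpy stay harmonic. With that treatment the climb comes out as a 26.2 kcal/mol barrier at ωB97M-V/def2-TZVP//B3LYP-D3(BJ)/def2-SVP in the gas phase, in free energy (low modes after Grimme, 1 atm), above the separated molecules.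

The standard state is the last setting on this ladder. Its change brings a 23.2 kcal/mol barrier at ωB97M-V/def2-TZVP//B3LYP-D3(BJ)/def2-SVP in the gas phase, in free energy (harmonic, 1 M), above the separated molecules. The same change, with the soft vibrations treated as above, brings a 24.3 kcal/mol barrier at ωB97M-V/def2-TZVP//B3LYP-D3(BJ)/def2-SVP in the gas phase, in free energy (low modes after Grimme, 1 M), above the separated molecules.

So far every count began at the separated molecules. The calculation also places a 17.8 kcal/mol barrier at ωB97M-V/def2-TZVP//B3LYP-D3(BJ)/def2-SVP in the gas phase, in electronic energy, above the complex of the two partners. The same zero carries a 20.1 kcal/mol barrier at ωB97M-V/def2-TZVP//B3LYP-D3(BJ)/def2-SVP in the gas phase, in free energy (harmonic, 1 M), above the complex of the two partners.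

Now to where the step leads. The path ends with a reaction energy of -46.3 kcal/mol at ωB97M-V/def2-TZVP//B3LYP-D3(BJ)/def2-SVP in the gas phase, in electronic energy, between the minima at the two ends of the path. A second level gives a reaction energy of -44.0 kcal/mol at B3LYP-D3(BJ)/def2-SVP in the gas phase, in electronic energy, between the minima at the two ends of the path. The two sides also show a reaction energy of -53.9 kcal/mol at ωB97M-V/def2-TZVP//B3LYP-D3(BJ)/def2-SVP in the gas phase, in electronic energy, between the separate, relaxed molecules of the two sides. The blind forecast of -31.0 kcal/mol for the reaction energy in electronic energy between the separate, relaxed molecules of the two sides at ωB97M-V/def2-TZVP//B3LYP-D3(BJ)/def2-SVP in the gas phase turned out 22.9 kcal/mol too high.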